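Notes on the fork, starting from the drawings. The partners are `[CH:1]#[N+:7][NH-:6]` and `C1C[CH:9]=[C:4](C2OCCO2)C1`. The small partner is a chain of three atoms: C1 has one hydrogen and a triple bond to N7, N7 has the formal plus charge, and N6 has one hydrogen and the formal minus charge. The other partner is a ring of five carbons with its double bond between C4 and C9. C4 bears the dioxolane ring, a ring of five atoms with two oxygens, attached through the carbon between those oxygens. C9 bears a hydrogen. The two ends of the double bond are different, and the two ends of the chain are different too, one carbon and one nitrogen. That allows two ways of lining them up.

Path 2 is drawn as `[CH:1]#[N+:7][NH-:6].C1C[CH:9]=[C:4](C2OCCO2)C1>>C1C[C@H:9]2[NH:6][N:7]=[CH:1][C@@:4]2(C2OCCO2)C1`. Here C1-C4 and N6-C9 form: the carbon end of the chain goes to the ring carbon with the dioxolane ring, and the nitrogen end goes to C9. Path 1 is drawn as `[CH:1]#[N+:7][NH-:6].C1C[CH:9]=[C:4](C2OCCO2)C1>>C1C[C@H:9]2[CH:1]=[N:7][NH:6][C@@:4]2(C2OCCO2)C1`. Here C1-C9 and N6-C4 form, with the pairing swapped. On each path two bonds form, C1-N7 drops from a triple to a double bond and C4-C9 drops to a single bond. The products are `[CH:1]1=[N:7][NH:6][C@@H:9]2CCC[C@:4]12C1OCCO1` on path 2 and `[CH:1]1=[N:7][NH:6][C@@:4]2(C3OCCO3)CCC[C@@H:9]12` on path 1. In the path 2 product C4 has four carbon neighbours; in the path 1 product C4 has three carbon neighbours and N6.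

Open questions. How far have the new bonds come at each transition state? How high is each barrier? Do the two paths differ at all in those respects?

On both paths the reacting atoms form a ring of five atoms at the transition state. Start with path 2. The optimised structure has lengths of 2.33 Å for C1-C4 and 2.46 Å for N6-C9 at the transition state of path 2. For progress along the path, bond orders are Wiberg bond orders in the IAO basis, at B3LYP-D3(BJ)/def2-SVP. On average the two forming bonds stand at 22% of their change in bond order at the transition state of path 2.

Now path 1. Its saddle point has lengths of 2.31 Å for C1-C9 and 2.44 Å for N6-C4 at the transition state of path 1. On average the two forming bonds stand at 23% of their change in bond order.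

How high are the two barriers? The convention for these notes: the level is ωB97M-V/def2-TZVP//B3LYP-D3(BJ)/def2-SVP in the gas phase, the energies are given in electronic energy and a barrier is counted from the separated molecules, unless something else is named. The barrier in electronic energy above the separated molecules at ωB97M-V/def2-TZVP//B3LYP-D3(BJ)/def2-SVP in the gas phase on path 2, 6.4 kcal/mol, and that on path 1, 6.6 kcal/mol, are about the same. Stated as a gap, the barrier in electronic energy above the separated molecules at ωB97M-V/def2-TZVP//B3LYP-D3(BJ)/def2-SVP in the gas phase of path 1 and that of path 2 lie 0.2 kcal/mol apart, which counts as about the same. Path 2 and path 1 lie too close to name a winner.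

What separates the two saddle points, then? Take the position along the path: the transition state is early in both paths. Next, the average progress of the new bonds: the mean share of their change in bond order that the two forming bonds have made at the transition state of path 2, 22%, and that at the transition state of path 1, 23%, are about the same. How evenly do the two new bonds move on each path? The synchronicity at the transition state of path 1, 0.88, is smaller than that at the transition state of path 2, 0.95. On path 2 itself, does one bond stand out in front? In the calculation, at the transition state of path 2, C1-C4 and N6-C9 are about equally far along.

How do the two products compare? The reaction energy in electronic energy between the separate, relaxed molecules of the two sides at ωB97M-V/def2-TZVP//B3LYP-D3(BJ)/def2-SVP in the gas phase on path 2, -70.5 kcal/mol, is higher than that on path 1, -72.3 kcal/mol. Finally, the barriers from the geometry calculation: the barrier in electronic energy above the separated molecules at B3LYP-D3(BJ)/def2-SVP in the gas phase on path 2, 3.1 kcal/mol, and that on path 1, 2.6 kcal/mol, are about the same.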